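What barrier and what reaction energy does this step have at five levels of theory?

The step as drawn is `COC[C:1]#[N+:5][N-:8][C:2](C1CC1)=[O:6]>>COC[c:1]1[n:5][n:8][c:2](C2CC2)[o:6]1`. On the left, C1 carries a methoxymethyl group and stands in a triple bond to N5, which bears a formal positive charge. N8, the next atom along, bears a formal negative charge and is bonded to the carbonyl carbon C2. C2 carries a cyclopropyl group, and its carbonyl oxygen is O6. The chain C1, N5, N8, C2, O6 is five atoms long, so a bond between its two ends closes a five-membered ring. That bond, C1-O6, forms in this step, and the formal charges are gone on the right. C1-N5 drops to a double bond, C2-O6 drops to a single bond, and N8-C2 rises to a double bond. The methoxymethyl and cyclopropyl groups stay on the ring as substituents. As drawn, from left to right, this step is a ring closure of an N-acyl nitrile imine to a 1,3,4-oxadiazole.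

The saddle point and the minima on both sides were optimised at B3LYP-D3(BJ)/def2-SVP, and every other level here is a single point on those geometries. How high is the barrier at each level? What does each single point do to it? What reaction energy goes with each level? Here the level is B3LYP-D3(BJ)/def2-SVP in the gas phase, energies are told in electronic energy and a barrier is measured from the reactant at its lowest located minimum, save where something else is named.

The shifts come ahead of the barriers. The opening single point brings a new functional and a new basis set. Going from B3LYP-D3(BJ)/def2-SVP to M06-2X/6-31G(d)//B3LYP-D3(BJ)/def2-SVP, in electronic energy in the gas phase, moves the barrier, counted from the reactant at its lowest located minimum, by 0.1 kcal/mol: the two values count as about the same. A further functional then stands on the basis set of the optimisation. Going from B3LYP-D3(BJ)/def2-SVP to PBE0-D3(BJ)/def2-SVP//B3LYP-D3(BJ)/def2-SVP, in electronic energy in the gas phase, moves the barrier, counted from the reactant at its lowest located minimum, by 0.0 kcal/mol: the two values count as about the same. That functional next takes the other basis set of this series. Going from B3LYP-D3(BJ)/def2-SVP to PBE0-D3(BJ)/def2-TZVP//B3LYP-D3(BJ)/def2-SVP, in electronic energy in the gas phase, lowers the barrier, counted from the reactant at its lowest located minimum, by 1.1 kcal/mol. The final level keeps that basis set under another functional. Going from B3LYP-D3(BJ)/def2-SVP to ωB97M-V/def2-TZVP//B3LYP-D3(BJ)/def2-SVP, in electronic energy in the gas phase, lowers the barrier, counted from the reactant at its lowest located minimum, by 2.5 kcal/mol.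

Now the barriers themselves, in the same order behind the level of the optimisation. The barrier in electronic energy above the reactant at its lowest located minimum in the gas phase, always with the saddle point and the minima on both sides as optimised at B3LYP-D3(BJ)/def2-SVP, comes to 7.8 kcal/mol at B3LYP-D3(BJ)/def2-SVP, 7.9 kcal/mol at M06-2X/6-31G(d), 7.8 kcal/mol at PBE0-D3(BJ)/def2-SVP, 6.7 kcal/mol at PBE0-D3(BJ)/def2-TZVP and 5.3 kcal/mol at ωB97M-V/def2-TZVP.

The reaction energies take the same order. The step starts from a -29.0 kcal/mol reaction energy between the reactant and the product, each at its lowest located minimum, in electronic energy at B3LYP-D3(BJ)/def2-SVP in the gas phase. The opening single point gives a -38.6 kcal/mol reaction energy between the reactant and the product, each at its lowest located minimum, in electronic energy at M06-2X/6-31G(d)//B3LYP-D3(BJ)/def2-SVP in the gas phase. Next comes a -33.6 kcal/mol reaction energy between the reactant and the product, each at its lowest located minimum, in electronic energy at PBE0-D3(BJ)/def2-SVP//B3LYP-D3(BJ)/def2-SVP in the gas phase. Then stands a -35.6 kcal/mol reaction energy between the reactant and the product, each at its lowest located minimum, in electronic energy at PBE0-D3(BJ)/def2-TZVP//B3LYP-D3(BJ)/def2-SVP in the gas phase. The series closes with a -39.1 kcal/mol reaction energy between the reactant and the product, each at its lowest located minimum, in electronic energy at ωB97M-V/def2-TZVP//B3LYP-D3(BJ)/def2-SVP in the gas phase.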